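`N#C/[CH:3]=[CH:4]\[CH:2]=[CH2:7].N#C/[CH:6]=[CH:9]/Cl`

Six atoms carry every change of this step: at the saddle point C7, C2, C4, C3, C6 and C9 form a ring of six reacting atoms, and the approach is exo. What do the drawn structures say about that ring? The diene `N#C/[CH:3]=[CH:4]\[CH:2]=[CH2:7]` has a cyano group on C3 and a free methylene end at C7. Its partner `N#C/[CH:6]=[CH:9]/Cl` holds a cyano group on C6 and chlorine on C9. In the product `N#C[C@H:3]1[CH:4]=[CH:2][CH2:7][C@H:9](Cl)[C@H:6]1C#N` two bonds are new: C7-C9 forms and C3-C6 forms. C7-C2, C4-C3 and C9-C6 each drop to a single bond, while C2-C4 rises to a double bond. The two cyano groups end on neighbouring ring carbons, C3 and C6, and the chlorine stands on C9 next to the methylene C7.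

That much is bookkeeping. What it leaves open is the height of the barrier, and a barrier is a number only once it is clear how it is counted. Which geometry, which kind of energy, which zero? Here the convention has to be fixed: what follows is electronic energy at B3LYP-D3(BJ)/def2-SVP in the gas phase wherever nothing else is named, with each barrier counted from the separated molecules.

How high, then, is the saddle point at the level that found its geometry? The calculation finds a 20.4 kcal/mol barrier in electronic energy above the separated molecules at B3LYP-D3(BJ)/def2-SVP in the gas phase. And what does the ring closure return? The same level yields a reaction energy in electronic energy between the separate, relaxed molecules of the two sides at B3LYP-D3(BJ)/def2-SVP in the gas phase that comes to -39.0 kcal/mol.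

A sceptic now asks how firmly these numbers are tied to the level chosen. The optimised structures are kept, and only the energy is evaluated anew. Take the other basis set with the same functional as the next case. The single points bring a 19.7 kcal/mol barrier in electronic energy above the separated molecules at B3LYP-D3(BJ)/6-31G(d)//B3LYP-D3(BJ)/def2-SVP in the gas phase, beside a reaction energy in electronic energy between the separate, relaxed molecules of the two sides at B3LYP-D3(BJ)/6-31G(d)//B3LYP-D3(BJ)/def2-SVP in the gas phase that comes to -38.5 kcal/mol. As for the difference, going from B3LYP-D3(BJ)/def2-SVP to B3LYP-D3(BJ)/6-31G(d)//B3LYP-D3(BJ)/def2-SVP, in electronic energy in the gas phase, moves the barrier, counted from the separated molecules, by 0.7 kcal/mol, which counts as about the same.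

What remains is the other functional with the original basis set. On the kept structures it comes out with an 18.8 kcal/mol barrier in electronic energy above the separated molecules at PBE0-D3(BJ)/def2-SVP//B3LYP-D3(BJ)/def2-SVP in the gas phase, and with a reaction energy in electronic energy between the separate, relaxed molecules of the two sides at PBE0-D3(BJ)/def2-SVP//B3LYP-D3(BJ)/def2-SVP in the gas phase that comes to -48.9 kcal/mol. Against the geometry's own level, going from B3LYP-D3(BJ)/def2-SVP to PBE0-D3(BJ)/def2-SVP//B3LYP-D3(BJ)/def2-SVP, in electronic energy in the gas phase, lowers the barrier, counted from the separated molecules, by 1.6 kcal/mol. Outside that comparison, ωB97M-V/def2-TZVP, which benchmarks usually find more accurate, gives this step a barrier of 27.7 kcal/mol and a reaction energy of -42.6 kcal/mol on the same geometries.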